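`C1CC1[NH2+:3][BH3-:5].CC(C)[CH:4]=[O:8]>>C1CC1[NH:3][BH2:5].CC(C)[CH2:4][OH:8]`

`C1CC1[NH2+:3][BH3-:5].[CH2:4]=[O:8]>>C1CC1[NH:3][BH2:5].[CH3:4][OH:8]`

One class holds both reactions shown: taken from left to right as drawn, either one is a transfer of two hydrogens from an amine borane to a carbonyl group.

One group is changed between the two reactions: C4 bears an isopropyl group in the isopropyl member and a hydrogen in the hydrogen member. The left-hand side of each member holds two molecules. One is the amine borane, with a cyclopropyl ring on N3, a positive formal charge on N3, a negative formal charge on B5, H3 on N3 and H5 on B5. The other is a carbonyl compound with a double bond between C4 and O8. The right-hand side also holds two molecules: a cyclopropyl amine with B5 on N3 and neither atom charged, and an alcohol with its hydroxyl group on C4. Two bonds stand on the right-hand side that the left-hand side lacks, H3-O8 and H5-C4. Two are gone, H3-N3 and B5-H5. C4-O8 drops to a single bond. The changed group sits on C4 on each side of the reaction, on an atom whose bonds change.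

Lower means more negative or less positive, and a lower member is named only where the two differ by more than 1.0 kcal/mol; structures are not part of the comparison: reactants and products are those optimised at B3LYP-D3(BJ)/def2-SVP for both levels; a reaction energy is, for both members, the difference between the separate, relaxed molecules of the two sides, left-hand side subtracted from right-hand side; what is compared throughout is the electronic reaction energy in the gas phase.

The isopropyl member's reaction energy at M06-2X/def2-TZVP amounts to -24.2 kcal/mol, the hydrogen member's to -29.8 kcal/mol, so that the hydrogen member lies 5.6 kcal/mol lower.

Taken at ωB97M-V/def2-TZVP, the reaction energy is -22.0 kcal/mol in the isopropyl member's case and -27.5 kcal/mol in the hydrogen member's; the hydrogen member's reaction energy is the lower of the two, by 5.5 kcal/mol.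

Subtracting the isopropyl member's reaction energy from the hydrogen member's gives the energy of a formal exchange: the hydrogen member's reaction forwards, the isopropyl member's backwards.

From M06-2X/def2-TZVP to ωB97M-V/def2-TZVP, +2.2 kcal/mol is the shift of the isopropyl member's reaction energy and +2.3 kcal/mol that of the hydrogen member's; the difference reads -5.6 kcal/mol at M06-2X/def2-TZVP and -5.5 kcal/mol at ωB97M-V/def2-TZVP and so changes by 0.1 kcal/mol.

Within the class (271 counted pairs from 249 reactions), this change of level shifts a reaction energy by 2.3 kcal/mol and the difference within a pair by 0.1 kcal/mol, median sizes; in eight pairs out of ten the difference changes by at most 0.3 kcal/mol; for the 196 pairs that can be ranked at M06-2X/def2-TZVP, the ranking at ωB97M-V/def2-TZVP is the same in 191, reversed in none and too close to call in 5; that count includes this pair.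

In the case of one more pair from this class, take the difference at ωB97M-V/def2-TZVP to be its value at M06-2X/def2-TZVP: within 0.3 kcal/mol of that value eight times out of ten; in 191 of the 196 ranked pairs the lower member stays the same; for a single reaction energy the median shift is 2.3 kcal/mol, two times the difference's 0.1 kcal/mol or more; the 0.3 kcal/mol reflects how the differences scatter, not how accurate either level is.

Carried over unchanged, this pair's difference would be off by 0.1 kcal/mol, within the 0.3 kcal/mol allowed; at M06-2X/def2-TZVP as at ωB97M-V/def2-TZVP, the lower reaction energy belongs to the hydrogen member.

How often such an estimate holds was counted on some computed cases of the class; for further cases it may hold less often.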